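`O=[c:4]1[n:9][cH:1][nH:2][cH:8][cH:3]1>>[CH:3]#[CH:8].O=[C:4]=[N:9][CH:1]=[NH:2]`

On the way to the transition state, is it the nitrogen of the ring's N-H group whose charge changes by more than that of any other reacting atom?

The reactant `O=[c:4]1[n:9][cH:1][nH:2][cH:8][cH:3]1` is drawn as a six-membered ring with two nitrogen atoms and a carbonyl group. The products are ethyne, `[CH:3]#[CH:8]`, and an open chain with an isocyanate group at one end and an imine group at the other, `O=[C:4]=[N:9][CH:1]=[NH:2]`. Two ring bonds break, C4-C3 and C8-N2.

For the far side of the path, at the product end of the path the product molecules lie side by side in one complex.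

The IAO charges on the labelled atoms, at B3LYP-D3(BJ)/def2-SVP, in e, each at the reactant end of the path, at the transition state and at the product end: C4 0.40, 0.50, 0.55; N9 -0.33, -0.31, -0.31; C1 0.13, 0.16, 0.15; N2 -0.25, -0.42, -0.44; C8 -0.03, -0.09, -0.20; C3 -0.23, -0.26, -0.21.

N2 is the ring nitrogen that bears hydrogen, joined to C8 on one side and to C1 on the other, and among the labelled atoms N2 has become more negative by 0.17 e on the way to the transition state, more than any other.

C4 is the carbonyl carbon, placed between N9 and C3 in the ring, and the largest shift toward positive charge among the labelled atoms on the way to the transition state is C4's: 0.10 e.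

By the transition state the larger part of the shift in charge on the labelled atoms has taken place.

Again reactant end, transition state, product end of the path: the Wiberg orders (IAO basis, at B3LYP-D3(BJ)/def2-SVP) of the bonds that change: C4-C3 1.07, 0.30, 0.00; C8-N2 1.16, 0.29, 0.03; C4-N9 1.06, 1.62, 1.86; C1-N9 1.72, 1.26, 1.08; N2-C1 1.18, 1.68, 1.89; C3-C8 1.71, 2.53, 2.98.

C4-C3 ties the carbonyl carbon to one carbon of the ethyne unit, C8-N2 ties the other ethyne carbon to the N-H nitrogen, and the bonds that form or break have come about equally far at the transition state: between 72% and 77% of their change in bond order.

The Wiberg orders of an atom's own changing bonds, summed at the reactant end of the path, then at the transition state, then at the product end: N2 (C8-N2 and N2-C1): 2.34, 1.97, 1.92, with a value at the transition state that is neither its lowest nor its highest by as much as 0.10; C4 (C4-C3 and C4-N9): 2.13, 1.92, 1.86, with a value at the transition state that is neither its lowest nor its highest by as much as 0.10.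

For the opening of the ring at C4-C3 and C8-N2 the calculation gives a barrier of 84.4 kcal/mol in electronic energy above the minimum at the reactant end of the path at ωB97M-V/def2-TZVP//B3LYP-D3(BJ)/def2-SVP in the gas phase.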